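Question: for the reaction `C[C:3](C)=[NH+:1][CH-:5]N.C[CH2:2]O>>C[CH:3](C)[NH:1][CH:5](N)[CH:2](C)O`, follow the path from the reactant end to the product end and say where the transition state lies, what its barrier is, and in what sequence the bonds change.

At the reactant end there are two separate molecules. The one is `C[C:3](C)=[NH+:1][CH-:5]N`. In it the nitrogen N1 carries a formal positive charge and is drawn with a double bond to C3, the carbon that holds two methyl groups. On its other side N1 is bonded to C5, a carbon with a formal negative charge, one hydrogen and an amino group. The other molecule is `C[CH2:2]O`. Its carbon C2 holds a methyl group, a hydroxyl group and the hydrogen H2.

The product is the single molecule `C[CH:3](C)[NH:1][CH:5](N)[CH:2](C)O`. Reading the two sides against each other gives the list of changes. C5-C2 forms and joins the two molecules. C3-H2 forms, so that C3 takes up the hydrogen. C2-H2 breaks. C3-N1 drops to a single bond, and both formal charges are gone in the product.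

Three things are open. Where on the path is the transition state? How high is it? Does the hydrogen pass from C2 to C3 while the carbon-carbon bond closes, or do these events come one after the other?

Two conventions are needed for what comes next. Here by bond order is meant the Wiberg bond order in the IAO basis. For the energies, barriers are counted from the complex of the two partners; unless something else is named they are given in electronic energy, in the gas phase, at B3LYP-D3(BJ)/def2-SVP.

The place to start is the hydrogen H2 and its distance to each of its two carbons, along with the gap between C5 and C2. In the calculation, 1% into the stretch of the path in which the bonds change, the electronic energy at B3LYP-D3(BJ)/def2-SVP in the gas phase stands at 14.3 kcal/mol above the complex of the two partners; C5-C2 is 2.91 Å long (bond order 0.02), C3-H2 is 1.99 Å long (0.07), C2-H2 is 1.11 Å long (0.86).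

Next comes the top of the profile. According to the computed path, the transition state comes at 23% of the stretch of the path in which the bonds change. Its height comes out as a 34.8 kcal/mol barrier in electronic energy above the complex of the two partners at B3LYP-D3(BJ)/def2-SVP in the gas phase. A single-point energy on the same geometries yields a 32.5 kcal/mol barrier in electronic energy above the complex of the two partners at ωB97M-V/def2-TZVP//B3LYP-D3(BJ)/def2-SVP in the gas phase.

Now the sequence. How do the two bonds to H2 relate to each other? The bond orders show that along the path C3-H2 and C2-H2 change together. And how does the new carbon-carbon bond relate to the hydrogen transfer? On this the computed result is that along the path C5-C2 lags behind C3-H2. Is there a pause between these events? By the same analysis, along the path the bonds change in one stage.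

What remains to look at is the product end, above all the length of the link between C5 and C2 and the place of the former H2 on C3. There, 100% into the stretch of the path in which the bonds change, the electronic energy at B3LYP-D3(BJ)/def2-SVP in the gas phase stands at 8.3 kcal/mol below the complex of the two partners; C5-C2 is 1.84 Å long (bond order 0.81), C3-H2 is 1.10 Å long (0.92), C2-H2 is 2.35 Å long (0.01).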